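`CC(C)(c1ccccc1)[C:6]#[CH:7].Cl[B:1](Cl)[Cl:9]`

Keep your eye on the bonds C6-B1, C7-Cl9 and B1-Cl9, which are to be made and broken in this step: `CC(C)(c1ccccc1)[C:6]#[CH:7].Cl[B:1](Cl)[Cl:9]>>CC(C)(c1ccccc1)/[C:6](=[CH:7]/[Cl:9])[B:1](Cl)Cl`. As drawn, from left to right, this step is a haloboration of an alkyne, boron and the halogen adding to one side over four centres. What do you have on the left? Two molecules. The first, `[CH:7]#[C:6]C(C)(C)c1ccccc1`, is a terminal alkyne: C7 is the end carbon and carries a hydrogen, while C6 carries a quaternary carbon with two methyl groups and a phenyl ring. The second, `Cl[B:1](Cl)[Cl:9]`, is boron trichloride, and Cl9 is the one of its three chlorines that you follow here. What stands on the right? One molecule, `CC(C)(/[C:6](=[CH:7]/[Cl:9])[B:1](Cl)Cl)c1ccccc1`, an alkenyl dichloroborane. Which bonds are new there? C6-B1 forms, joining the inner alkyne carbon to boron, and C7-Cl9 forms, placing a chlorine on the end carbon. Which bond is gone? B1-Cl9 breaks: Cl9 is bonded to B1 on the left and to C7 on the right. Boron's count of chlorines is three on the left and two on the right, with C6 in the third place on B1. And the link between the two alkyne carbons? C6-C7 is drawn as a triple bond on the left and as a double bond on the right. How does that double bond stand as drawn? B1 and Cl9 are cis across it, and the quaternary carbon on C6 is trans to Cl9. In this class two molecules become one; the geometries, the harmonic frequencies and the energies all come from one level, B3LYP-D3(BJ)/def2-SVP in the gas phase; each reaction energy is the difference between the separate, relaxed molecules of the two sides: what the product side has, less what the reactant side has. This step's reaction energy: -19.9 kcal/mol in electronic energy, -17.2 kcal/mol with zero-point energy; the correction is +2.7 kcal/mol. The correction is a change in zero-point energy, the energy that every vibration keeps even at absolute zero: two molecules end as one, so free motion has turned into further vibrations, and the product side holds more zero-point energy. Whatever the class, over 22,029 computed steps in which two molecules become one, the largest with 28 non-hydrogen atoms, the corrections have their median at +4.5 kcal/mol; +3.4 kcal/mol to +5.6 kcal/mol holds four in five; where no class is known, add 4.5 kcal/mol to the electronic reaction energy and keep a margin of 1.1 kcal/mol. That count is mostly of cycloadditions, though, and a whole class of any kind can lie outside its margin. +2.7 kcal/mol is the median correction of 62 counted steps of this one class; four in five of them lie from +2.4 kcal/mol to +3.1 kcal/mol; this step's own correction lies inside that range. On a further step of the class the estimate of the reaction energy with zero-point energy is its electronic reaction energy plus 2.7 kcal/mol, give or take 0.4 kcal/mol, as far as that range reaches from the median; the two margins come from how far the corrections scatter; the error of the level itself is in neither. On this step the coarser rule gives -15.4 kcal/mol against -17.2 kcal/mol computed: 1.8 kcal/mol apart, outside the coarser rule's margin of 1.1 kcal/mol. The class's rule on this step: -19.9 kcal/mol plus 2.7 kcal/mol gives -17.2 kcal/mol, which is the computed value to the tenth; on this step the class's rule is the closer of the two.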